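Let us start at the reactant end of the path, with both partners still as drawn. On one side of the board we have the thiolate `CC[S-]`, an ethyl chain that ends in a sulfur atom carrying the formal negative charge; with labels it is `CC[S-:7]`, and the sulfur is S7. On the other side we have `BrC1CCCCC1`, a six-membered carbon ring with one bromine on it. In the labelled drawing, `C1CC[CH:8]([Br:5])CC1`, the ring carbon that holds the bromine is C8 and the bromine is Br5. C8 also has one hydrogen and two ring neighbours.

Now we draw the products next to them: the thioether `CC[S:7][CH:8]1CCCCC1` and a free bromide, `[Br-:5]`. Comparing the two sides of the board, only two bonds differ. S7-C8 forms. C8-Br5 breaks. The formal negative charge begins on S7 and ends on Br5. Written as one line, the whole event is `CC[S-:7].C1CC[CH:8]([Br:5])CC1>>CC[S:7][CH:8]1CCCCC1.[Br-:5]`.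

That leaves us with a few open questions, and we write them in the corner of the board. Does the path hold an intermediate, or is there a single passage? Where along that passage does the transition state lie? How far has each of the two bonds come when we reach it? And how high is the top?

We need two conventions in place for what comes next. For the bond descriptors, charges are IAO charges and bond orders are Wiberg bond orders in the IAO basis. For the energies, barriers are counted from the complex of the two partners; the geometries were optimised in that medium too; unless something else is named they are given in electronic energy, in a conductor-like polarizable continuum model of acetonitrile, at B3LYP-D3(BJ)/ma-def2-SVP (with p functions on hydrogen).

Then we walk along the path. We stop where the stretch opens and look at the two distances around C8, the one to sulfur and the one to bromine: 2% into the stretch of the path in which the bonds change, the electronic energy at B3LYP-D3(BJ)/ma-def2-SVP (with p functions on hydrogen) in a conductor-like polarizable continuum model of acetonitrile stands at 5.2 kcal/mol above the complex of the two partners; S7-C8 is 3.30 Å long (bond order 0.03), C8-Br5 is 2.21 Å long (0.78).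

On the question of an intermediate, the path runs in one stage. The next thing to locate is the top, and in the calculation the transition state lies at 38% of the stretch of the path in which the bonds change. Taking both changing bonds as the yardstick, judged by how far the bond changes have come, the transition state is central. How do the two bonds compare at that place? Here at the transition state, S7-C8 is less advanced than C8-Br5.

We can also ask of each bond by itself where its midpoint falls. For the bond to sulfur, S7-C8 reaches half of its change at 52% of the stretch of the path in which the bonds change. For the bond to bromine, C8-Br5 reaches half of its change at 33% of that stretch.

Let us move on past the top and stop once again, with our eyes on the same two contacts at C8 and on the energy that goes with them: 51% into the stretch of the path in which the bonds change, the electronic energy at B3LYP-D3(BJ)/ma-def2-SVP (with p functions on hydrogen) in a conductor-like polarizable continuum model of acetonitrile stands at 11.2 kcal/mol above the complex of the two partners; S7-C8 is 2.72 Å long (bond order 0.47), C8-Br5 is 2.80 Å long (0.21).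

What remains in the corner of the board is the height of the top. At the level of the geometries themselves, the computed path has a barrier in electronic energy above the complex of the two partners at B3LYP-D3(BJ)/ma-def2-SVP (with p functions on hydrogen) in a conductor-like polarizable continuum model of acetonitrile that comes to 12.8 kcal/mol. Single-point energies on the same structures yield a barrier in electronic energy above the complex of the two partners at ωB97M-V/def2-TZVP//B3LYP-D3(BJ)/ma-def2-SVP (with p functions on hydrogen) in a conductor-like polarizable continuum model of acetonitrile that comes to 17.9 kcal/mol.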